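The question is how high the barrier is for `[CH:1]#[N+:9][O-:5].COC(=O)[C:2]1=[CH:4]C(=O)C=CC1=O>>COC(=O)[C@:2]12C(=O)C=CC(=O)[C@H:4]1[O:5][N:9]=[CH:1]2`, how long the two forming bonds are at its transition state, and where on the path that point lies. The forecaster could see the structures, the bonds that change and what was asked, and it could see no number of the calculation. As drawn, from left to right, this step is a 1,3-dipolar cycloaddition of a nitrile oxide to an alkene. Partner A is `[CH:1]#[N+:9][O-:5]`, which bears C1, O5 and N9, and partner B is `COC(=O)[C:2]1=[CH:4]C(=O)C=CC1=O`, which bears C2 and C4.

The structures can be read directly. Partner A is a short linear chain, with C1 at one end, O5 at the other and N9 between them; N9 is drawn with a positive formal charge and O5 with a negative one. Partner B is a six-membered ring with two ring carbonyl groups. C2 bears the ester group and is joined by a double bond to C4, which bears a hydrogen. The new bonds are C1-C2 and O5-C4, and these close a five-membered ring of C1, N9, O5, C4 and C2, fused to the six-membered ring. C2-C4 drops to a single bond. C1-N9 is drawn triple on the left and double on the right.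

The forecaster reasoned that the two ring carbonyl groups and the ester group would leave the double bond C2-C4 strongly electron-poor. It expected the main interaction to be donation from partner A into the low-lying empty orbital of partner B. The forecaster mistook the carbon of partner A for its nucleophilic end, which in a nitrile oxide is the oxygen, and on that premise reasoned that the acceptor orbital would favour C1 approaching C2, though in fact that orbital is probably larger on C4. The forecaster expected C1-C2 to be the shorter of the two contacts at the transition state, and it expected O5-C4 to be the longer one. The forecaster judged both partners to be highly reactive, and it expected a low barrier above the complex of the two partners. The forecaster reasoned that such a barrier and a strongly exothermic ring closure would make the transition state early.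

The geometry comes first. The optimised transition state has C1-C2 at 2.15 Å at the transition state, and the forecast of 2.20 Å for C1-C2 proved 0.05 Å too long, which counts as a hit. At the oxygen end of partner A the calculation has O5-C4 at 2.25 Å, and the forecast of 2.42 Å for O5-C4 proved 0.17 Å too long. For comparison, the product carries C1-C2 at 1.52 Å at the product end of the path and O5-C4 at 1.46 Å.

The next matter is how far the bonds have come. Charges are IAO charges and bond orders are Wiberg bond orders in the IAO basis, at B3LYP-D3(BJ)/def2-SVP. On this scale the transition state shows a bond order of 0.31 for C1-C2 at the transition state and a bond order of 0.25 for O5-C4. Of the bonds already present, the same structure shows a bond order of 2.14 for C1-N9, a bond order of 1.47 for C2-C4 and a bond order of 1.43 for N9-O5. C1-C2 has made 32% of its change in bond order, and O5-C4 has made 28% of its change in bond order. The two forming bonds have made 30% of their change in bond order on average, and the structure has a synchronicity of 0.92 at the transition state. The path has a single stage. The blind forecast that the transition state would be early holds: this is an early transition state.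

Charge is the next thing to look at. Between the partners, partner A has given up 0.07 e of charge at the transition state, and partner B has taken up 0.07 e of charge at the transition state. At the carbon end of partner A the path runs from a charge of -0.18 e on C1 at the reactant end of the path to a charge of -0.10 e on C1 at the transition state. At its oxygen end the path runs from a charge of -0.35 e on O5 at the reactant end of the path to a charge of -0.27 e on O5 at the transition state. On the orbital side, the gap from the HOMO of partner A to the LUMO of partner B at B3LYP-D3(BJ)/def2-SVP, 3.6 eV, is smaller than the gap from the HOMO of partner B to the LUMO of partner A at B3LYP-D3(BJ)/def2-SVP, 7.9 eV.

That leaves the energies. The level is ωB97M-V/def2-TZVP//B3LYP-D3(BJ)/def2-SVP in the gas phase, the energies are given in electronic energy and a barrier is counted from the complex of the two partners, unless something else is named. The partners must pay for reaching this geometry: the electronic distortion energy of partner A at B3LYP-D3(BJ)/def2-SVP in the gas phase, 19.6 kcal/mol, is larger than that of partner B, 5.5 kcal/mol. Against this payment stands an electronic interaction energy of -19.3 kcal/mol between the two distorted partners at the transition state at B3LYP-D3(BJ)/def2-SVP in the gas phase. The 19.6 kcal/mol of electronic energy to distort partner A, the 5.5 kcal/mol of electronic energy to distort partner B and the electronic interaction energy of -19.3 kcal/mol between them add up to the barrier of 5.8 kcal/mol in electronic energy above the separated molecules at B3LYP-D3(BJ)/def2-SVP in the gas phase. For the step as a whole the calculation has a reaction energy that comes to -35.8 kcal/mol in electronic energy between the minima at the two ends of the path at ωB97M-V/def2-TZVP//B3LYP-D3(BJ)/def2-SVP in the gas phase. The answer to the opening question is a barrier that comes to 16.0 kcal/mol in electronic energy above the complex of the two partners at ωB97M-V/def2-TZVP//B3LYP-D3(BJ)/def2-SVP in the gas phase. The blind forecast of 11.5 kcal/mol for the barrier in electronic energy above the complex of the two partners at ωB97M-V/def2-TZVP//B3LYP-D3(BJ)/def2-SVP in the gas phase proved 4.5 kcal/mol too low.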